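Which has come further by the saddle point, the carbon-oxygen bond that must break or the sulfur-carbon bond that must form?

The step as drawn: `CS[C:2](=[S:9])[O:6][CH2:1]/[CH:7]=[CH:5]/c1ccncc1>>CS[C:2]([S:9][C@H:5](c1ccncc1)[CH:7]=[CH2:1])=[O:6]`

As drawn, from left to right, this step is a [3,3] rearrangement of an O-allylic thiono compound to the S-allylic thiolo compound, drawn as one step.

Reading the left side: C2 carries a methylthio group, a double bond to S9 and a single bond to O6. O6 is tied to the methylene carbon C1, C1 is tied to C7, and C7 is double-bonded to C5, which bears the pyridine ring. On the right side S9 sits on C5, the carbon with the ring, and C1 is a terminal methylene double-bonded to C7. So S9-C5 forms and O6-C1 breaks. In the drawing, C2-O6 rises to a double bond and S9-C2 drops to a single bond. Along the three-carbon chain, C1-C7 rises to a double bond and C7-C5 drops to a single bond.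

That leaves open questions. Does S9 reach C5 while O6 still holds on to C1? Does charge collect on O6 on the way? Where between the two ends does the saddle point lie, and how high is it?

At the saddle point the reacting atoms form a ring of six atoms, in a boat shape. For scale, the calculation has O6-C1 at 1.45 Å at the reactant end of the path and S9-C5 at 1.87 Å at the product end of the path. The saddle point itself shows lengths of 2.68 Å for S9-C5 and 2.04 Å for O6-C1 at the transition state.

The charges are IAO charges and the bond orders are of Wiberg's kind, in the IAO basis, at B3LYP-D3(BJ)/def2-SVP. Now the opening question. O6-C1 has made 64% of its change in bond order at the transition state, while S9-C5 has made 28% of its change in bond order. Along the path S9-C5 lags behind O6-C1. The two reacting bonds carry a bond order of 0.32 for O6-C1 at the transition state and a bond order of 0.26 for S9-C5. At C2, the bonds to the two heteroatoms carry a bond order of 1.49 for C2-O6 and a bond order of 1.34 for S9-C2. The three-carbon chain carries a bond order of 1.44 for C1-C7 and a bond order of 1.45 for C7-C5.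

Next, the charge on the oxygen as it lets go of its carbon. Here we find O6 with a charge of -0.30 e at the reactant end of the path and O6 with a charge of -0.40 e at the transition state. On the sulfur side there is S9 with a charge of -0.20 e at the reactant end of the path and S9 with a charge of -0.19 e at the transition state.

Where on the path does all this put the saddle point? This is a central transition state. Along the path the bonds change in one stage, with a synchronicity of 0.60 at the transition state.

How high is the climb? Unless something else is named, barriers are counted from the minimum at the reactant end of the path and given in electronic energy with zero-point energy, in the gas phase, at ωB97M-V/def2-TZVP//B3LYP-D3(BJ)/def2-SVP. The calculation gives a 29.1 kcal/mol barrier in electronic energy with zero-point energy above the minimum at the reactant end of the path at ωB97M-V/def2-TZVP//B3LYP-D3(BJ)/def2-SVP in the gas phase. How much hangs on the choice of functional and basis? Level after level on the same structures (the saddle point and the minima on both sides, from B3LYP-D3(BJ)/def2-SVP), the barrier in electronic energy with zero-point energy above the minimum at the reactant end of the path in the gas phase reads 22.9 kcal/mol at B3LYP-D3(BJ)/def2-SVP, 22.0 kcal/mol at B3LYP-D3(BJ)/6-31G(d), 25.9 kcal/mol at PBE0-D3(BJ)/def2-TZVP, 30.8 kcal/mol at ωB97X-D/def2-SVP and 29.1 kcal/mol at ωB97M-V/def2-TZVP.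

And where does the step end? It lands at a reaction energy of -7.8 kcal/mol in electronic energy with zero-point energy between the minima at the two ends of the path at ωB97M-V/def2-TZVP//B3LYP-D3(BJ)/def2-SVP in the gas phase.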